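Notes on this step, read off the drawing: `[CH2:6]=[CH:5][O-:1].O=C1C=C[C:2](=O)[C:9](Br)=[CH:4]1>>O=C1C=C[C:2]([O-])=[C:9](Br)[C@@H:4]1[O:1][CH:5]=[CH2:6]`. Partner A is `[CH2:6]=[CH:5][O-:1]`, which bears O1, C5 and C6, and partner B is `O=C1C=C[C:2](=O)[C:9](Br)=[CH:4]1`, which bears C2, C4 and C9. O1 carries the formal negative charge and sits on C5, and C5 is double-bonded to the methylene end C6. Partner B is a six-membered ring with two carbonyl groups. C9 bears the bromine and is double-bonded to C4, which bears one hydrogen. The ring neighbours of C9 are C4 and the carbonyl carbon C2, and the other ring neighbour of C4 is the second carbonyl carbon.

As drawn, from left to right, this step is a conjugate addition to an unsaturated carbonyl compound.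

One new bond appears: O1-C4 forms. C4-C9 drops to a single bond, C9-C2 rises to a double bond, and the oxygen on C2 ends up singly bonded, with the negative charge.

The forecaster reasoned that the ring would be a strongly activated acceptor and that the bromine on C9 would polarize the double bond toward C4. It reasoned that the vinyl group would damp the oxygen anion somewhat, but that the anion should still attack readily. From that, the electronic part of the climb should be easy, and the forming bond should stay long at the transition state. The forecaster expected two costs on top: lost translational and rotational freedom, and a mild desolvation penalty for the anion. The forecaster concluded that these would lift the free energy barrier clearly above the electronic part.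

Now the transition state, and the forming bond comes first: how long is it there? The optimised structure has O1-C4 measuring 1.75 Å at the transition state, set against O1-C4 measuring 1.46 Å at the product end of the path. As for that distance, the blind forecast of 2.05 Å for O1-C4 at the transition state was 0.30 Å too long.

How far along is each bond? By bond order is meant the Wiberg bond order in the IAO basis, by charge the IAO charge, at B3LYP-D3(BJ)/ma-def2-SVP (with p functions on hydrogen). The new bond stands at O1-C4 with a bond order of 0.53 at the transition state, and O1-C4 has covered 60% of the way to its product bond order. Inside the ring the same structure has C4-C9 with a bond order of 1.29 and C9-C2 with a bond order of 1.30. On the side of partner A there is C5-O1 with a bond order of 1.15, next to C6-C5 with a bond order of 1.81. The saddle point is central.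

Which partner gives electrons at that point? Partner A has given up 0.60 e of charge at the transition state.

Then the energies. The level is ωB97M-V/def2-TZVP//B3LYP-D3(BJ)/ma-def2-SVP (with p functions on hydrogen) in a conductor-like polarizable continuum model of dimethyl sulfoxide and the energies are given in free energy (harmonic, 1 atm), unless something else is named; a barrier is counted from the separated molecules; the geometries were optimised in that medium too. How high is the climb? The calculation gives an 8.5 kcal/mol barrier in free energy (harmonic, 1 atm) above the separated molecules at ωB97M-V/def2-TZVP//B3LYP-D3(BJ)/ma-def2-SVP (with p functions on hydrogen) in a conductor-like polarizable continuum model of dimethyl sulfoxide. The blind forecast of 13.0 kcal/mol for the barrier in free energy (harmonic, 1 atm) above the separated molecules at ωB97M-V/def2-TZVP//B3LYP-D3(BJ)/ma-def2-SVP (with p functions on hydrogen) in a conductor-like polarizable continuum model of dimethyl sulfoxide was 4.5 kcal/mol too high. The step ends with a reaction energy of 0.7 kcal/mol in free energy (harmonic, 1 atm) between the separate, relaxed molecules of the two sides at ωB97M-V/def2-TZVP//B3LYP-D3(BJ)/ma-def2-SVP (with p functions on hydrogen) in a conductor-like polarizable continuum model of dimethyl sulfoxide.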